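Start with what sits on the reacting atoms in this drawing: `C[C:9]#[N+:2][N-:5][C:3](c1cccc(C#N)c1)=[O:4]>>C[c:9]1[n:2][n:5][c:3](-c2cccc(C#N)c2)[o:4]1`. The step drawn here, read from left to right, is a ring closure of an N-acyl nitrile imine to a 1,3,4-oxadiazole. What do you find on C9? A methyl group, and N2, to which C9 is drawn with a triple bond. And on C3? The carbonyl oxygen O4, the nitrogen N5, and a phenyl ring that bears a cyano group meta to C3. Where are the formal charges? The reactant carries a plus on N2 and a minus on N5, and the product carries none. Which bond is new? C9-O4 forms, and it joins the two ends of the chain C9, N2, N5, C3, O4. The product contains a five-membered ring of two carbons, two nitrogens and one oxygen. What happens to the other bonds? Write the product with localised double bonds and you can read them off. C9-N2 drops from a triple to a double bond, C3-O4 drops to a single bond, and N5-C3 rises to a double bond.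

The structures are the gas-phase ones throughout, and a solvent model is laid on them in single-point calculations; every barrier is taken from the reactant at its lowest located minimum; one level serves throughout, B3LYP-D3(BJ)/def2-SVP, and the energies are electronic. For this step the calculation gives a barrier of 7.3 kcal/mol in the gas phase and of 8.9 kcal/mol in a conductor-like polarizable continuum model of acetonitrile, and the shift is +1.6 kcal/mol. Looking at all 134 counted steps of this class, this change of medium moves the barrier by +1.5 kcal/mol in the median; +0.6 kcal/mol to +1.9 kcal/mol covers eight of ten steps; this step, itself counted, lies within that span. As for a further step of this class, the class's rule gives that step's barrier in the conductor-like model of acetonitrile as the one in the gas phase plus 1.5 kcal/mol; the margin on that is 0.9 kcal/mol (so far does the span reach from its median); that margin is on the change of medium alone; at 0.9 kcal/mol the margin is over half of the median's 1.5 kcal/mol: the rule says which way the barrier shifts rather than how far. Taking this step as the case, 7.3 kcal/mol plus 1.5 kcal/mol is 8.8 kcal/mol; the calculation in the conductor-like model of acetonitrile gives 8.9 kcal/mol; the two lie 0.1 kcal/mol apart, inside the margin; had nothing been added, 1.6 kcal/mol would lie between the two.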